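The bonds to be made and broken stand in the reaction `C[O:2][C:4][O:3]C.C[SiH:1](C)C>>C[O:2][C@@H:4]([O:3]C)[Si:1](C)(C)C`: C4-Si1 forms, C4-H1 forms, and Si1-H1 breaks. The step drawn here, read from left to right, is an insertion of a singlet carbene into the Si-H bond of a hydrosilane. The left side holds two molecules. The carbene is dimethoxycarbene, `C[O:2][C:4][O:3]C`, whose carbon C4 is drawn with two bonds, one to each of the methoxy oxygens O2 and O3. The hydrosilane is trimethylsilane, `C[SiH:1](C)C`, in which Si1 bears three methyl groups and the hydrogen H1. The right side holds one molecule, (dimethoxymethyl)trimethylsilane, `C[O:2][CH:4]([O:3]C)[Si:1](C)(C)C`, and C4 there has four bonds. Both new bonds end at C4, and the hydrogen that leaves Si1 is the one that arrives at C4. Of these two bonds, C4-Si1 joins the two molecules into one skeleton, while C4-H1 gives C4 the hydrogen it lacks on the left. A reaction energy here is the product side's energy less the reactant side's, taken between the separate, relaxed molecules of the two sides; the geometries, the harmonic frequencies and the energies all come from one level, B3LYP-D3(BJ)/def2-SVP in the gas phase; in this class two molecules become one. This step's reaction energy: -44.8 kcal/mol in electronic energy, -41.3 kcal/mol with zero-point energy; the correction is +3.5 kcal/mol. Zero-point energy is what vibrations hold even at absolute zero; two molecules end as one, so free motion has turned into further vibrations, and the product side holds more zero-point energy. Whatever the class, over 22,029 computed steps in which two molecules become one, the largest with 28 non-hydrogen atoms, the correction has a median of +4.5 kcal/mol, and four in five lie between +3.4 kcal/mol and +5.6 kcal/mol; for a similar step of a class not counted here: add 4.5 kcal/mol to its electronic reaction energy; margin 1.1 kcal/mol. That margin comes from the classes counted, most of them cycloadditions, and holds less often outside them. For the 39 steps counted in this class alone the correction has a median of +5.0 kcal/mol and spans +4.4 kcal/mol to +5.6 kcal/mol in four cases of five; this step lies under that range. On a further step of the class the estimate of the reaction energy with zero-point energy is its electronic reaction energy plus 5.0 kcal/mol, give or take 0.6 kcal/mol (how far that range reaches from its median); a margin here is on the correction alone, not on the reaction energy's own accuracy. The coarser rule, worked on this step, gives -40.3 kcal/mol where the calculation has -41.3 kcal/mol: 1.0 kcal/mol apart, inside the coarser rule's margin of 1.1 kcal/mol. Worked with the class's median, -44.8 kcal/mol plus 5.0 kcal/mol comes to -39.8 kcal/mol, 1.5 kcal/mol from the computed -41.3 kcal/mol, outside the class's margin of 0.6 kcal/mol; on this step the rule by the count of molecules is the closer of the two.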